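At the reactant end of the path stands `C[C@@H:3]([O:2]N)[CH2:1][CH:4]=O`, every bond still as drawn. C3 carries a methyl group, the oxygen O2 with its amino group, and the methylene carbon C1. C1 in turn holds the aldehyde carbon C4. The products are propene, `C[CH:3]=[CH2:1]`, and `N[O:2][CH:4]=O`, in which O2 sits on the former aldehyde carbon. Reading one side against the other gives the list of changes. C4-O2 forms. C1-C4 breaks, and C3-O2 breaks as well. C3-C1 rises to a double bond. The four atoms O2, C3, C1 and C4 are thus all involved, and at the transition state the reacting atoms form a ring of four atoms.

The drawn structures leave several things open. How high is the barrier for this exchange? Where along the path does the transition state lie? Does the path pass through one stage or through several? And of the two bonds that break, which has come further at the transition state?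

Two conventions are needed for what comes next. On the energies: unless something else is named, an energy here is an electronic energy at B3LYP-D3(BJ)/def2-SVP in the gas phase, and a barrier is counted from the minimum at the reactant end of the path. On the electronic descriptors: charges are IAO charges and bond orders are Wiberg bond orders in the IAO basis.

The place to look at the start is the contact between O2 and the aldehyde carbon, set beside the two bonds that are to be given up. 26% into the stretch of the path in which the bonds change, the electronic energy at B3LYP-D3(BJ)/def2-SVP in the gas phase stands at 16.6 kcal/mol above the minimum at the reactant end of the path; C4-O2 is 1.98 Å long (bond order 0.23), C1-C4 is 1.55 Å long (0.94), C3-O2 is 1.55 Å long (0.84).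

The next matter is the location of the saddle point, and here the transition state lies at 66% of the stretch of the path in which the bonds change. As a classification, judged by how far the bond changes have come, the transition state is central. For the climb itself the calculation gives a 50.2 kcal/mol barrier in electronic energy above the minimum at the reactant end of the path at B3LYP-D3(BJ)/def2-SVP in the gas phase. A single-point evaluation on the same geometries yields a 53.8 kcal/mol barrier in electronic energy above the minimum at the reactant end of the path at ωB97M-V/def2-TZVP//B3LYP-D3(BJ)/def2-SVP in the gas phase.

On the question of the two breaking bonds, at the transition state, C1-C4 is less advanced than C3-O2. The individual bonds can also be placed on the path. For the new bond, C4-O2 is half changed at 58% of the stretch of the path in which the bonds change. For the two bonds given up, C3-O2 is half changed at 55% of that stretch, and C1-C4 is half changed at 67% of that stretch. These values are offered as computed, and this discussion draws no sequence from them. As to the number of stages, the path has a single stage.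

What remains is the product side of the saddle point, where the same three distances are worth inspecting again, along with the energy. 75% into the stretch of the path in which the bonds change, the electronic energy at B3LYP-D3(BJ)/def2-SVP in the gas phase stands at 46.6 kcal/mol above the minimum at the reactant end of the path; C4-O2 is 1.54 Å long (bond order 0.76), C1-C4 is 2.01 Å long (0.33), C3-O2 is 2.14 Å long (0.11).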